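`CCOC(=O)/[CH:1]=[CH:4]\[CH2:7][N:6]=[N+:8]=[N-:5]>>CCOC(=O)[C@@H:1]([CH:4]=[CH2:7])[N:5]=[N+:8]=[N-:6]`

`CC(C)(C)/[CH:1]=[CH:4]\[CH2:7][N:6]=[N+:8]=[N-:5]>>CC(C)(C)[C@H:1]([CH:4]=[CH2:7])[N:5]=[N+:8]=[N-:6]`

The pair shown is made of two reactions of a single class: each time, from left to right as drawn, a [3,3]-sigmatropic shift of an allylic azide (Winstein rearrangement).

The ethoxycarbonyl member carries an ethoxycarbonyl group on C1 where the tert-butyl member carries a tert-butyl group, and that is the one difference between the two left-hand sides and between the two right-hand sides. On each left-hand side stands an allylic azide: C1 and C4 are the carbons of the double bond, C7 is a methylene carbon on C4, and the azide chain N6, N8, N5 is attached to C7 through N6, with N5 as its free end. On each right-hand side stands an isomer of that azide, in which the same chain is attached to C1 through N5, with N6 as its free end, and C7 is a terminal methylene carbon. Between the two sides N5-C1 forms and N6-C7 breaks; C7-C4 rises to a double bond and C4-C1 drops to a single bond. C1 has become a stereocentre, with four different groups on it. The changed group sits on C1 on both sides, directly on an atom whose bonds change: on the left it stands on a carbon of the double bond, on the right on the carbon that bears the azide, next to C4.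

Gas phase and electronic energy are common to the four reaction energies; one definition serves both members: right-hand side less left-hand side, taken between the reactant and the product, each at its lowest located minimum; a difference of 1.0 kcal/mol or less is too close to call; above that, the lower reaction energy is the more negative or less positive one; at neither level is a structure relaxed again: reactants and products stand as optimised at B3LYP-D3(BJ)/def2-SVP.

Taken at B3LYP/def2-SVP, the reaction energy is 4.6 kcal/mol in the ethoxycarbonyl member's case and -2.6 kcal/mol in the tert-butyl member's, so that the tert-butyl member lies 7.2 kcal/mol lower.

At B3LYP-D3(BJ)/def2-SVP the ethoxycarbonyl member shows a reaction energy of 4.7 kcal/mol, the tert-butyl member one of -3.2 kcal/mol; the two differ by 7.9 kcal/mol, with the tert-butyl member the lower.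

The difference, the tert-butyl member's reaction energy less the ethoxycarbonyl member's, is what a formal exchange would cost or give: the tert-butyl member's reaction forwards together with the ethoxycarbonyl member's backwards.

On going from B3LYP/def2-SVP to B3LYP-D3(BJ)/def2-SVP the reaction energy of the ethoxycarbonyl member shifts by +0.1 kcal/mol, the one of the tert-butyl member by -0.6 kcal/mol; with its sign, the difference is -7.2 kcal/mol before and -7.9 kcal/mol after the change, 0.7 kcal/mol apart.

From 83 reactions of this class 107 pairs were formed and counted: this change of level shifts a reaction energy by 0.6 kcal/mol and the difference within a pair by 0.4 kcal/mol, median sizes; in eight pairs out of ten the difference changes by at most 0.9 kcal/mol; for the 82 pairs that can be ranked at B3LYP/def2-SVP, the ranking at B3LYP-D3(BJ)/def2-SVP is the same in 78, reversed in 1 and too close to call in 3; this pair is one of the pairs counted for the class.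

For one more pair from the class, carry the difference at B3LYP/def2-SVP over unchanged; eight times out of ten the difference at B3LYP-D3(BJ)/def2-SVP lies within 0.9 kcal/mol of that; of the 82 ranked pairs the ranking survives in 78; a difference changes by 0.4 kcal/mol in the median, a reaction energy on its own shifts by 0.6 kcal/mol: more, though not twice as much; what is measured is the change of level, not the error of either level.

This pair's own difference changes by 0.7 kcal/mol between the two settings, within the rule's 0.9 kcal/mol; the tert-butyl member stays the lower member, at B3LYP/def2-SVP and at B3LYP-D3(BJ)/def2-SVP.

How often such an estimate holds was counted on some computed cases of the class; for further cases it may hold less often.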